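Let us begin with what the forecaster had on its desk. The forecaster saw the structures, the bonds that change, the level and the medium. It saw no number of the calculation.

We put the same thing on our board: `Cc1cccc[n:1]1.C=CC[CH2:2][Br:4]>>C=CC[CH2:2][n+:1]1ccccc1C.[Br-:4]`. Partner A is `Cc1cccc[n:1]1`, which bears N1, and partner B is `C=CC[CH2:2][Br:4]`, which bears C2 and Br4. As drawn, from left to right, this step is a Menshutkin-type alkylation of an azine at nitrogen by an alkyl halide.

Let us read the drawing slowly. N1 is the nitrogen of a six-membered ring, and a methyl group sits on the ring carbon next to it. C2 is a methylene end that carries Br4, and one further methylene links C2 to the alkene. N1-C2 forms and C2-Br4 breaks. Two neutral molecules stand on the left, and a ring cation and a bromide anion stand on the right.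

Now we retrace the forecaster's thinking. The forecaster reasoned that the methyl group would raise the nucleophilicity of N1 slightly. It judged that the same group would get in the way of the incoming carbon, and that this cost would outweigh the electronic gain. The forecaster thought the alkene too remote from C2 to matter much. The barrier should then come out somewhat above that of a comparable partner with no methyl group beside the nitrogen.

For the geometry, the forecaster pictured C2-Br4 stretched well beyond its normal length. It expected N1-C2 to be still long, and it expected the methyl group to push the nitrogen further out. The forecaster concluded that bond breaking would have come roughly as far as bond making, and that the transition state would be central.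

Now we turn to the calculation. Energies are given in electronic energy at ωB97M-V/def2-TZVP//B3LYP-D3(BJ)/ma-def2-SVP (with p functions on hydrogen) in a conductor-like polarizable continuum model of acetonitrile, unless something else is named, and a barrier is counted from the complex of the two partners; the geometries were optimised in that medium too. How high is the climb? The calculation gives a 19.4 kcal/mol barrier in electronic energy above the complex of the two partners at ωB97M-V/def2-TZVP//B3LYP-D3(BJ)/ma-def2-SVP (with p functions on hydrogen) in a conductor-like polarizable continuum model of acetonitrile. The blind forecast of 23.0 kcal/mol for the barrier in electronic energy above the complex of the two partners at ωB97M-V/def2-TZVP//B3LYP-D3(BJ)/ma-def2-SVP (with p functions on hydrogen) in a conductor-like polarizable continuum model of acetonitrile was 3.6 kcal/mol too high.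

What lies beyond the top? The path has a single stage, and it carries a reaction energy of -21.9 kcal/mol in electronic energy between the minima at the two ends of the path at ωB97M-V/def2-TZVP//B3LYP-D3(BJ)/ma-def2-SVP (with p functions on hydrogen) in a conductor-like polarizable continuum model of acetonitrile.

Let us glance at the frontier orbitals. The gap from the HOMO of partner B to the LUMO of partner A at B3LYP-D3(BJ)/ma-def2-SVP (with p functions on hydrogen), 6.2 eV, is smaller than the gap from the HOMO of partner A to the LUMO of partner B at B3LYP-D3(BJ)/ma-def2-SVP (with p functions on hydrogen), 6.6 eV.

Next we draw the saddle point itself, taking the breaking bond to begin with. The optimised structures have C2-Br4 at 2.00 Å at the reactant end of the path and C2-Br4 at 2.47 Å at the transition state. The forecast of 2.50 Å for C2-Br4 was 0.03 Å too long, which counts as a hit.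

We move over to the forming bond, where the computed saddle point has N1-C2 at 2.25 Å. The forecast of 2.10 Å for N1-C2 was 0.15 Å too short, which counts as a hit. For scale, the other end of the path has N1-C2 at 1.48 Å at the product end of the path. The three reacting atoms make an angle N1-C2-Br4 of 163° at the transition state.

Where does the charge go? We need our scale for that, and for the bonds too. Bond orders are Wiberg bond orders in the IAO basis and charges are IAO charges, at B3LYP-D3(BJ)/ma-def2-SVP (with p functions on hydrogen). Br4 starts with a charge of -0.15 e on Br4 at the reactant end of the path and arrives at a charge of -0.61 e on Br4 at the transition state. C2 starts with a charge of -0.24 e on C2 at the reactant end of the path and arrives at a charge of -0.07 e on C2 at the transition state. N1 starts with a charge of -0.34 e on N1 at the reactant end of the path and arrives at a charge of -0.22 e on N1 at the transition state. Molecule by molecule, partner A has given up 0.22 e of charge at the transition state, and partner B has taken up 0.22 e of charge at the transition state.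

That leaves the look of the transition state. The calculation has N1-C2 with a bond order of 0.28 at the transition state and C2-Br4 with a bond order of 0.50. N1-C2 stands at 29% of its change in bond order, and C2-Br4 stands at 48% of its change in bond order. On average the two forming and breaking bonds stand at 39% of their change in bond order. The blind forecast that the transition state would be central does not hold: the saddle point is early.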